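Notes to self, on the hydrogen shift in `[H]/[N:1]=[C:2](C)/[CH:3]=[CH:8]/N`. Start with the ring in which the bonds change: at the saddle point the reacting atoms N1, C2, C3, C8 and H8 form a ring of five atoms. With labels the reactant is `[H]/[N:1]=[C:2](C)/[CH:3]=[CH:8]/N` and the product is `C/[C:2]([NH2:1])=[CH:3]/[C-:8]=[NH2+]`.

Reading the drawn structures. H8 sits on C8, the carbon that also carries the amino group. N1 is the imine nitrogen, doubly bonded to C2, and C2 carries the methyl group. C3 links C2 and C8. In this step C8-H8 breaks and N1-H8 forms, so H8 travels from one end of the four-atom chain to the other. Along the chain, C2-N1 drops to a single bond, C2-C3 rises to a double bond, and C3-C8 drops to a single bond. In the product as drawn, C8 has no hydrogen and bears a formal negative charge, and the nitrogen attached to it is drawn doubly bonded and positive. N1 ends as an amino nitrogen.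

The saddle point and the minima on both sides were optimised at B3LYP-D3(BJ)/def2-SVP; the other two levels are single points on those geometries.

Questions before any number. How high is the climb to the five-membered saddle point? What does the dispersion term do to it? How much does the barrier move when the level changes?

Convention for these notes: barriers are counted from the minimum at the reactant end of the path; unless something else is named they are given in electronic energy, in the gas phase, at B3LYP-D3(BJ)/def2-SVP.

Shifts come before the barriers, starting with the same level minus its dispersion term. The calculation says that at B3LYP-D3(BJ)/def2-SVP, in electronic energy, the D3(BJ) dispersion term moves the barrier, counted from the minimum at the reactant end of the path, by 0.0 kcal/mol, which counts as about the same. Next is the other level, and here the calculation says that in electronic energy in the gas phase, the change from B3LYP-D3(BJ)/def2-SVP to ωB97M-V/def2-TZVP//B3LYP-D3(BJ)/def2-SVP raises the barrier, counted from the minimum at the reactant end of the path, by 2.8 kcal/mol.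

Now the barriers themselves, in the same order of levels. The calculation gives the following: with the saddle point and the minima on both sides kept as optimised at B3LYP-D3(BJ)/def2-SVP, the barrier in electronic energy above the minimum at the reactant end of the path in the gas phase comes to 33.7 kcal/mol at B3LYP-D3(BJ)/def2-SVP, 33.7 kcal/mol at B3LYP/def2-SVP and 36.5 kcal/mol at ωB97M-V/def2-TZVP.

Reaction energies get their own paragraph. For the geometry's own level the calculation gives a 25.2 kcal/mol reaction energy in electronic energy between the minima at the two ends of the path at B3LYP-D3(BJ)/def2-SVP in the gas phase. With the dispersion term left out it gives a 25.1 kcal/mol reaction energy in electronic energy between the minima at the two ends of the path at B3LYP/def2-SVP//B3LYP-D3(BJ)/def2-SVP in the gas phase. The third level yields a 24.5 kcal/mol reaction energy in electronic energy between the minima at the two ends of the path at ωB97M-V/def2-TZVP//B3LYP-D3(BJ)/def2-SVP in the gas phase.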